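Notes to self, structures first: `COC(=O)C[N+:7](=[CH2:5])[O-:3].c1coc(C[C:6]#[CH:8])n1>>COC(=O)C[N:7]1[CH2:5][C:6](Cc2ncco2)=[CH:8][O:3]1`. On the left, N7 bears a methylene that carries the methyl ester, plus the formal positive charge. O3 bears the formal negative charge, and C5 is a bare methylene end. In the other partner, C8 is the alkyne end with its hydrogen, while C6 carries a methylene that leads to the oxazole ring. Two bonds must form, C5-C6 and O3-C8. C5-N7 drops to a single bond, and C6-C8 goes from triple to double. The product holds a five-membered ring of O3, N7, C5, C6 and C8.

As drawn, from left to right, this step is a 1,3-dipolar cycloaddition of a nitrone to an alkyne.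

The forecaster reasoned that the ester-bearing methylene on nitrogen would make the nitrone a somewhat weaker donor. The forecaster judged the alkyne unactivated, with the heteroaryl methyl group a step removed. It reasoned that additions to such alkynes would be harder than additions to activated alkenes. The forecaster expected an unsubstituted nitrone carbon to keep the nitrone relatively reactive. The forecaster pictured a barrier toward the lower end of its range for such additions. For the reaction energy, the forecaster reasoned that turning an alkyne pi bond into new single bonds would be strongly favourable. The forecaster mistakenly thought that conjugation of the product's enol ether with nitrogen should add stabilization, but the C6-C8 double bond is conjugated only with O3, not with N7. The forecaster expected an exothermic step, more so than the corresponding alkene case.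

Convention for everything below: unless the sentence names something else, read every energy as electronic energy at ωB97M-V/def2-TZVP on geometries from B3LYP-D3(BJ)/def2-SVP in the gas phase and every barrier as measured from the separated molecules.

The calculation places the saddle point at a 10.3 kcal/mol barrier above the separated molecules, in electronic energy at ωB97M-V/def2-TZVP//B3LYP-D3(BJ)/def2-SVP in the gas phase. The blind forecast of 16.5 kcal/mol for the barrier in electronic energy above the separated molecules at ωB97M-V/def2-TZVP//B3LYP-D3(BJ)/def2-SVP in the gas phase proved 6.2 kcal/mol too high.

Now the same saddle point in other kinds of energy. Zero-point energy is the first term to bring in, and that count stands at an 11.9 kcal/mol barrier above the separated molecules, in electronic energy with zero-point energy at ωB97M-V/def2-TZVP//B3LYP-D3(BJ)/def2-SVP in the gas phase.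

The enthalpy of activation is the heat content of the saddle point minus that of the reactants, with zero-point and thermal energy included. For enthalpy, the calculation has an 11.2 kcal/mol barrier above the separated molecules, in enthalpy at ωB97M-V/def2-TZVP//B3LYP-D3(BJ)/def2-SVP in the gas phase.

Moving to free energy, the saddle point stands at a 25.8 kcal/mol barrier above the separated molecules, in free energy (harmonic, 1 atm) at ωB97M-V/def2-TZVP//B3LYP-D3(BJ)/def2-SVP in the gas phase. The low-mode treatment brings a 26.4 kcal/mol barrier above the separated molecules, in free energy (low modes after Grimme, 1 atm) at ωB97M-V/def2-TZVP//B3LYP-D3(BJ)/def2-SVP in the gas phase. Switching the standard state leaves a 23.9 kcal/mol barrier above the separated molecules, in free energy (harmonic, 1 M) at ωB97M-V/def2-TZVP//B3LYP-D3(BJ)/def2-SVP in the gas phase. With both changes in place, the count lands at a 24.5 kcal/mol barrier above the separated molecules, in free energy (low modes after Grimme, 1 M) at ωB97M-V/def2-TZVP//B3LYP-D3(BJ)/def2-SVP in the gas phase.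

All of those start at the separated molecules. The other zero is the complex that the two partners form, and from there the calculation has a 17.5 kcal/mol barrier above the complex of the two partners, in electronic energy at ωB97M-V/def2-TZVP//B3LYP-D3(BJ)/def2-SVP in the gas phase. The free-energy count from that same complex comes to a 20.0 kcal/mol barrier above the complex of the two partners, in free energy (low modes after Grimme, 1 atm) at ωB97M-V/def2-TZVP//B3LYP-D3(BJ)/def2-SVP in the gas phase.

Last, where the step leads. The geometry method has a reaction energy that comes to -46.2 kcal/mol between the minima at the two ends of the path, in electronic energy at B3LYP-D3(BJ)/def2-SVP in the gas phase. The path shows a reaction energy that comes to -48.0 kcal/mol between the minima at the two ends of the path, in electronic energy at ωB97M-V/def2-TZVP//B3LYP-D3(BJ)/def2-SVP in the gas phase. The two sides have a reaction energy that comes to -55.3 kcal/mol between the separate, relaxed molecules of the two sides, in electronic energy at ωB97M-V/def2-TZVP//B3LYP-D3(BJ)/def2-SVP in the gas phase. The blind forecast of -38.0 kcal/mol for the reaction energy in electronic energy between the separate, relaxed molecules of the two sides at ωB97M-V/def2-TZVP//B3LYP-D3(BJ)/def2-SVP in the gas phase proved 17.3 kcal/mol too high.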